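`N[C:7](=[CH2:5])[N:6]([NH2:3])[NH2:9]>>[H]/[N:3]=[N:6]/[C:7](N)([CH3:5])[NH2:9]`

As drawn, the starting material is an alkene whose inner carbon bears an amino group and a nitrogen that itself bears two amino groups; the product is a diazene on a carbon bearing a methyl group and two amino groups. Two bonds form, C5-H3 and C7-N9, and two bonds break, N3-H3 and N6-N9. The reacting atoms make a ring of six at the transition state.

Reactant end of the path, transition state, product end: in that order, the Wiberg orders (IAO basis, at B3LYP-D3(BJ)/def2-SVP) of the bonds that change: C5-H3 0.02, 0.13, 0.96; C7-N9 0.01, 0.50, 1.01; N3-H3 0.90, 0.75, 0.00; N6-N9 1.02, 0.51, 0.06; N6-N3 1.03, 1.43, 1.94; C7-C5 1.68, 1.36, 0.99.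

N6-N9 ties one amino group to the central nitrogen, and C5-H3 is the new bond of the methyl group; of the bonds that form or break, N6-N9, which breaks, has come furthest at the transition state, 53% of its change in bond order, and C5-H3, which forms, least, 12%. A synchronicity of 1 would mean that the bonds that form or break (C5-H3, C7-N9, N3-H3 and N6-N9) have all gone through the same share of their change in bond order at the transition state; it is 0.62, and the bonds that only change their order are not counted in it.

Again reactant end, transition state, product end of the path: the named atoms' IAO charges, at B3LYP-D3(BJ)/def2-SVP, in e: H3 0.23, 0.24, 0.13; N3 -0.46, -0.30, -0.29; N6 -0.04, -0.12, -0.17; N9 -0.44, -0.48, -0.53; C7 0.21, 0.32, 0.33; C5 -0.50, -0.65, -0.40.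

C5 is the terminal methylene carbon of the alkene, next to C7, and it ends as the methyl carbon. In the calculation, of the three places it is at the transition state that C5 is most negative: by 0.15 e against the reactant end of the path, by 0.25 e against the product end. N3 is the amino nitrogen that gives up H3 and ends as the outer nitrogen of the diazene, next to N6; the largest shift toward positive charge among the named atoms on the way to the transition state is N3's: 0.16 e.

Reactant end of the path, transition state, product end: in that order, the sum of the Wiberg orders of the changing bonds that end at one atom: C5 (C5-H3 and C7-C5): 1.70, 1.49, 1.95, the transition state's the lowest of the three; N3 (N3-H3 and N6-N3): 1.93, 2.18, 1.94, the transition state's the highest of the three. Lowest at the transition state, by 0.10 or more against both ends, in 95, neither lowest nor highest by that much in 5, highest in 0: that is how the sum of the orders of an atom's changing bonds stands in every 100 named atoms, in the steps computed for this set as this one was, that have two or more such bonds and are more negative at the transition state than at either end of the path; C5 is among the 95 with the lowest sum at the transition state.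

For this transfer of H3 and of the amino group N9 in the same step, the calculation gives a barrier of 63.9 kcal/mol in electronic energy above the minimum at the reactant end of the path at ωB97M-V/def2-TZVP//B3LYP-D3(BJ)/def2-SVP in the gas phase.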